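In `C[C:6](=[O:7])[N:3](c1ccccc1)[SiH3:5]>>C/[C:6]([O:7][SiH3:5])=[N:3]\c1ccccc1`, the bond to make is Si5-O7 and the bond to break is Si5-N3. The step drawn here, read from left to right, is a 1,3-shift of a silyl group from nitrogen to oxygen. The molecule on the left is an amide of acetic acid with no hydrogen on its nitrogen. N3 has three partners: the carbonyl carbon C6, a phenyl ring and the silyl group. That group is Si5 with three hydrogens on it. C6 has three partners of its own, a methyl group, N3 and O7, and the link to O7 is drawn as a double bond. O7 has C6 as its one partner on this side. The molecule on the right has the same atoms in a new arrangement: it is a silyl imidate, an isomer of the amide. O7 now has two partners, C6 and Si5. N3 has two as well, C6 and the phenyl ring. N3-C6 rises to a double bond, and C6-O7 drops to a single bond. One set of geometries, optimised at B3LYP-D3(BJ)/def2-SVP, serves both levels; the comparison is of electronic energies in the gas phase; each reaction energy is taken between the reactant and the product, each at its lowest located minimum. At B3LYP-D3(BJ)/def2-SVP this step's reaction energy is 3.0 kcal/mol; at B3LYP-D3(BJ)/def2-TZVP it is 1.4 kcal/mol: the reaction energy shifts by -1.6 kcal/mol. In this class, with 198 steps counted, the shift has its median at -1.7 kcal/mol; -2.3 kcal/mol to -1.5 kcal/mol holds eight of ten; this step is among those counted and lies inside that span. For a further step in this class, take 1.7 kcal/mol off the value at B3LYP-D3(BJ)/def2-SVP, and the result estimates that step's reaction energy at B3LYP-D3(BJ)/def2-TZVP, usually to within 0.6 kcal/mol, as far as that span reaches from the median; the margin tells how well the one level can stand in for the other in this class, not how accurate either is. This step by the rule: 3.0 kcal/mol less 1.7 kcal/mol comes to 1.3 kcal/mol, where B3LYP-D3(BJ)/def2-TZVP gives 1.4 kcal/mol; the difference, 0.1 kcal/mol, is inside the margin.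

How often such an estimate holds was counted on some computed cases of the class; for further cases it may hold less often.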